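Student: In `CC[S@:9]([CH2:2][CH:6]=[CH2:5])=[N:4]C(C)=O>>CC[S:9][N:4](C(C)=O)[CH2:5][CH:6]=[CH2:2]`, which bonds change, and what stands at the reacting atoms?

Tutor: The bond to make is C5-N4, and the bond to break is C2-S9. As drawn, from left to right, this step is a [2,3] rearrangement of an allyl sulfilimine to an N-allyl sulfenamide. The reactant is drawn uncharged. Its sulfur, S9, carries an ethyl group, a double bond to N4 and the allyl chain, bound through the methylene carbon C2. S9 is drawn with a defined configuration. N4 bears an acetyl group. The chain runs from C2 through C6, which holds one hydrogen, to the terminal methylene carbon C5. In the product, S9 has two neighbours, the ethyl group and N4, and the link to N4 is drawn single. N4 has three neighbours: S9, the acetyl carbon and C5. The allyl chain is now bound through C5. C5-C6 drops to a single bond, and C6-C2 rises to a double bond, with C2 as the terminal methylene carbon of the product.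

One level serves throughout, B3LYP-D3(BJ)/def2-SVP, and the energies are electronic; the structures are the gas-phase ones throughout, and a solvent model is laid on them in single-point calculations; barriers are heights above the reactant at its lowest located minimum. This step's barrier stands at 16.7 kcal/mol in a conductor-like polarizable continuum model of acetonitrile and at 16.0 kcal/mol in the SMD (solvation model based on density) continuum model of acetonitrile: a change of -0.7 kcal/mol. In the class as counted, 43 steps, the shifts centre on a median of -0.7 kcal/mol, with eight of ten inside -0.8 kcal/mol to -0.4 kcal/mol; this step is one of the counted; it lies within that span. As for a further step of this class, the estimate of the barrier in the SMD model of acetonitrile is the value in the conductor-like model of acetonitrile less 0.7 kcal/mol; that estimate has a margin of 0.3 kcal/mol, the span's greatest distance from the median; such a margin leaves each model's own error aside. For the step at hand, 16.7 kcal/mol less 0.7 kcal/mol gives 16.0 kcal/mol, the very value computed in the SMD model of acetonitrile, to the tenth; without the 0.7 kcal/mol of the rule the gap is 0.7 kcal/mol. On the same geometries the more reliable ωB97M-V/def2-TZVP puts this step's gas-phase barrier 10.2 kcal/mol higher than B3LYP-D3(BJ)/def2-SVP does.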